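Which bonds change between which atoms in `C[c:8]1[n:1][n:6](-c2cccc(OC(F)(F)F)c2)[c:2](=O)[o:5]1>>C[C:8]#[N+:1][N-:6]c1cccc(OC(F)(F)F)c1.O=[C:2]=[O:5]`, and how high is the barrier of this step? The reactant `C[c:8]1[n:1][n:6](-c2cccc(OC(F)(F)F)c2)[c:2](=O)[o:5]1` carries a methyl group on C8 and a phenyl ring on N6, and that phenyl ring bears a trifluoromethoxy group meta to N6. C2, the neighbour of N6, carries a carbonyl oxygen outside the ring, and O5 stands between C2 and C8. The step drawn here, read from left to right, is a loss of carbon dioxide from a 1,3,4-oxadiazol-2(3H)-one to a nitrile imine.

The reactant has a five-membered ring. Going round it, the atoms are C8, N1, N6, C2 and O5, and the ring closes through the bond from O5 back to C8. C8 bears no hydrogen: its three neighbours are the methyl carbon, N1 and O5. N1 bears no substituent and has C8 and N6 as its neighbours. N6 has three neighbours: N1, C2 and the ring carbon of the phenyl group. C2 also has three: N6, O5 and the carbonyl oxygen.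

Two bonds of the ring break, C8-O5 and N6-C2, and this divides the ring into two fragments. One fragment holds C2, O5 and the carbonyl oxygen; the other holds C8, N1 and N6 with the methyl and phenyl groups. C8-N1, drawn double in the ring, rises to a triple bond. C2-O5, drawn single in the ring, rises to a double bond. N1-N6 is drawn single on both sides of the arrow. In `C[C:8]#[N+:1][N-:6]c1cccc(OC(F)(F)F)c1` a chain runs from the methyl carbon through C8 and N1 to N6, with a formal positive charge on N1 and a formal negative charge on N6, which still bears the phenyl group. In `O=[C:2]=[O:5]` C2 bears two double bonds to oxygen.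

The geometries come from B3LYP-D3(BJ)/def2-SVP; the barriers, electronic energies in the gas phase, count from the reactant at its lowest located minimum. +0.5 kcal/mol: by so much this step's barrier moves from M06-2X/def2-TZVP, 58.9 kcal/mol, to ωB97M-V/def2-TZVP, 59.4 kcal/mol. In its class, 54 steps computed alike, the same change comes to +0.7 kcal/mol in the median and to between +0.5 kcal/mol and +1.4 kcal/mol in eight of ten: this step lies at the lower edge of that span. What to allow for on a next step of this class computed alike: 0.7 kcal/mol around the barrier at M06-2X/def2-TZVP with the class's median added, as in eight of ten or more of these steps. This step's own sum, 59.6 kcal/mol, misses its barrier at ωB97M-V/def2-TZVP by 0.2 kcal/mol: within the allowance; taken as it is, the barrier at M06-2X/def2-TZVP misses that at ωB97M-V/def2-TZVP by 0.5 kcal/mol; this step is one of the 54 steps counted.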